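What can be trusted before any energy is known? Only the structures, so those come first: `c1(c(c(c[c:4]([C:8](Cc2ccc(c(c2)OC)OC)=[CH2:2])c1)OC)OC)OC.C[CH:5]C>>C(c1cc(OC)c(cc1)OC)[C:8]([CH2:2][CH:5](C)C)[c:4]1cc(OC)c(c(c1)OC)OC`. C2 is a methylene end and bears two hydrogens. Its neighbour C8 carries a benzyl group with two methoxy groups on the ring, and it also carries, through C4, a phenyl ring with three methoxy groups. C5, the radical carbon of the isopropyl radical, bears two methyl groups. In kind, the step is an addition of a carbon radical to the methylene end of a vinyl arene. C2-C5 is the new bond, C2-C8 falls to a single bond, and the product is drawn with its unpaired electron on C8.

What might one expect from these structures alone? The forecaster reasoned that the unpaired electron on C8 would be delocalised into the ring on C4. It judged the radical nucleophilic and the alkene electron-rich, so it expected little polar assistance. The branching of the radical was thought to add some cost at the transition state. The forecaster argued that a strongly exothermic step should have an early transition state with a long forming bond. Dispersion attraction between the partners was thought to lower the electronic energy. For the energy change, the forecaster reasoned from a pi bond becoming a sigma bond in a simple alkyl radical addition to ethylene. It expected benzylic and tertiary stabilisation of the product radical to add driving force. It expected lost alkene conjugation and the stability of the secondary radical to offset this.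

Which energy is meant, and counted from what? The scale is gas-phase electronic energy, from the separate molecules, if nothing else is said. The neural network potential OrbMol v2 produced both geometries and energies. How high, then, is the step? The computation shows a barrier that comes to 2.4 kcal/mol above the separated molecules, in electronic energy. The blind guess of 4.5 kcal/mol for the barrier in electronic energy above the separated molecules proved 2.1 kcal/mol too high. The barrier is that of one starting conformer.

Is bare electronic energy enough? The treatment of low modes after Grimme gives each vibration an entropy between that of a harmonic oscillator and that of a free rotor, closer to the rotor the softer the vibration, while zero-point energy and enthalpy stay harmonic. With that treatment this step shows a barrier that comes to 16.6 kcal/mol above the isolated molecules, in free energy (298 K, 1 atm, low modes after Grimme). The barrier counted from the separated molecules goes up by 14.2 kcal/mol once free energy takes the place of electronic energy.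

From where else can the count run? The calculation also holds a barrier that comes to 8.4 kcal/mol above the complex of both partners, in electronic energy. Counting from the two partners' complex instead of the separate molecules puts 6.0 kcal/mol on the electronic barrier. Beside it stands a barrier that comes to 9.6 kcal/mol above the two partners' complex, in free energy.

Where does the step lead? The two sides differ by a reaction energy of -34.4 kcal/mol between the separate, relaxed molecules of both sides, in electronic energy. The blind forecast of -24.0 kcal/mol for the reaction energy in electronic energy between the separated, relaxed molecules of both sides lay 10.4 kcal/mol too high. The calculation also has a reaction energy of -28.4 kcal/mol from the first minimum to the last (counted from the reactants' complex, not from the isolated molecules), in electronic energy. The potential was built to copy ωB97M-V with def2-TZVPD. A correction fitted to DFT on similar steps raised the energy of the separated reactants by four tenths of a kcal/mol.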